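`C[C:3](C(N)[C:5](O)=[O:1])([NH2:9])[CH3:7]`

C3 of the amino acid carries two methyl groups, one of them C7, and the amino group N9, and it is joined through a carbon bearing a second amino group to the carboxyl carbon C5, which holds a hydroxyl group and the carbonyl oxygen O1: `C[C:3](C(N)[C:5](O)=[O:1])([NH2:9])[CH3:7]>>[H]/[N:9]=[C:3](\C)C(N)[C:5](O)([OH:1])[CH3:7]`. This step is classed by the bonds that change in it: a carbon-carbon bond forms, a hydrogen-oxygen bond forms, a carbon-carbon bond breaks, a hydrogen-nitrogen bond breaks, a carbon-nitrogen single bond becomes a double bond and a carbon-oxygen double bond becomes a single bond; the other members are steps that start from one molecule, taken from a public data set and computed anew, that share this pattern. Membership goes by the changing bonds and by which of them share an atom, not by what else the molecule bears; the largest member has 10 non-hydrogen atoms. C3 and C5 stand one carbon apart, and N9 carries two hydrogens, of which H9 is one. In the same step C3-C7 breaks and C7-C5 forms, so the methyl group C7 ends on C5. N9-H9 breaks and O1-H9 forms, so H9 ends on O1. C3-N9 rises to a double bond, and C5-O1 drops to a single bond. At the saddle point the reacting atoms form a ring of six atoms: C3, C7, C5, O1, H9 and N9. In the product, C3 is the carbon of an imine and bears one methyl group, N9 bears one hydrogen, and C5 bears two hydroxyl groups, O1 being the new one. The two barriers are taken from the minimum at the reactant end of the path; one level serves throughout, B3LYP-D3(BJ)/def2-SVP in the gas phase, for geometries and harmonic frequencies too; in this class one molecule passes through the saddle point. To the electronic barrier is added the change in zero-point energy, the energy that a molecule's vibrations keep even at absolute zero. The electronic barrier of this step, 69.4 kcal/mol, becomes 66.0 kcal/mol with zero-point energy: the correction amounts to -3.4 kcal/mol. In the 53 steps counted for this class the median correction is -3.3 kcal/mol, four in five from -4.6 kcal/mol to -1.9 kcal/mol; this step's correction lies inside that range. For a further step of the class: its electronic barrier less 3.3 kcal/mol, margin 1.4 kcal/mol: enough in at least four of five counted steps. What the median correction gives here, 66.1 kcal/mol, misses the computed 66.0 kcal/mol by 0.1 kcal/mol: inside the margin.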